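`CC(C)(C)[N+:8]([B-:7](Cl)(Cl)[CH2:6][CH:9]=[CH2:2])=[CH2:4]>>CC(C)(C)[N:8]([B:7](Cl)Cl)[CH2:4][CH2:2][CH:9]=[CH2:6]`

`CC(C)[N+:8]([B-:7](Cl)(Cl)[CH2:6][CH:9]=[CH2:2])=[CH2:4]>>CC(C)[N:8]([B:7](Cl)Cl)[CH2:4][CH2:2][CH:9]=[CH2:6]`

Each of the two reactions drawn here, read from left to right, is a transfer of the allyl group from boron to the imine carbon within the adduct of an allylborane with an imine, over a ring of six, giving an aminoborane.

One thing separates the two drawings: N8 carries a tert-butyl group in the tert-butyl member and an isopropyl group in the isopropyl member. The rest of the two starting molecules is the same. In each, a single bond joins N8 to B7, and a double bond joins N8 to C4, a plain methylene end. N8 is drawn with a formal positive charge and B7 with a formal negative charge. B7 also holds two chlorines and the allyl group, which runs from C6 on boron through C9 to the terminal carbon C2.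

In both reactions, the new bond C2-C4 forms and C6-B7 breaks. C2-C9 drops to a single bond, C9-C6 rises to a double bond, and N8-C4 drops to a single bond. The changed group sits on N8, right next to C4 and next to B7. N8 keeps the same three neighbours throughout. Each product is a neutral aminoborane with no formal charges. Its N8 holds the dichloroboryl group on B7, the group that differs, and a chain of four carbons running C4, C2, C9, C6, with a terminal double bond at its end.

No structure is optimised anew for either level: the geometries are those of B3LYP-D3(BJ)/def2-SVP; gaps of 1.0 kcal/mol or less are left uncalled; the kind of energy and the medium stay the same throughout: electronic energy, in the gas phase; the two barriers have the same kind of zero: the reactant at its lowest located minimum. At M06-2X/def2-TZVP the barrier is 20.3 kcal/mol for the tert-butyl member and 19.2 kcal/mol for the isopropyl member: the isopropyl member has the lower barrier, by 1.1 kcal/mol. The tert-butyl member's barrier stands at 21.1 kcal/mol and the isopropyl member's at 20.3 kcal/mol at ωB97M-V/def2-TZVP: 0.8 kcal/mol apart, and so too close to call. Between M06-2X/def2-TZVP and ωB97M-V/def2-TZVP the two barriers move by +0.8 kcal/mol (the tert-butyl member) and +1.1 kcal/mol (the isopropyl member); taken as the isopropyl member's barrier less the tert-butyl member's, the gap is -1.1 kcal/mol at M06-2X/def2-TZVP and -0.8 kcal/mol at ωB97M-V/def2-TZVP, a move of 0.3 kcal/mol. With 101 pairs of 97 reactions of this class counted, a barrier's move has a median size of 0.9 kcal/mol, a gap's move one of 0.2 kcal/mol, and eight of ten gaps move by no more than 0.4 kcal/mol; of the 78 pairs whose gap is called at M06-2X/def2-TZVP, the order at ωB97M-V/def2-TZVP is the same in 76, the reverse in none and too close to call in 2; this pair is among those counted. Should a further pair of this class come up, take the gap at M06-2X/def2-TZVP as the estimate of the gap at ωB97M-V/def2-TZVP, usually to within 0.4 kcal/mol; the barriers themselves move at least twice as far: 0.9 kcal/mol in the median against 0.2 kcal/mol; the 0.4 kcal/mol comes from the spread of the gaps' moves and says nothing of the error of either level. Worked on this pair: a move of 0.3 kcal/mol, within the allowance of 0.4 kcal/mol; the order of the two is called at M06-2X/def2-TZVP and too close to call at ωB97M-V/def2-TZVP.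

How often such an estimate holds was counted on some computed cases of the class; for further cases it may hold less often.

The members are compared by their boat transition states, and the chair ones are left out.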